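`C/[N+:9]([CH2-:4])=[CH:3]/C.C[C:6](C)=[CH:2]CC#N`

One position varies in this series: the group on C2. Four groups are tried there, cyanomethyl, trifluoromethoxy, trifluoromethyl and difluoromethyl, and a careful reader asks at once what stays fixed around them. The partner of each alkene is the same molecule, `C/[N+:9]([CH2-:4])=[CH:3]/C`, with a methyl group on N9, a methyl group on C3 and a methylene end at C4. N9 carries the formal positive charge and C4 the formal negative one. The alkene of the cyanomethyl member is `C[C:6](C)=[CH:2]CC#N`: C6 bears two methyl groups, and C2 bears one hydrogen and the group in question.

What has to happen to these two molecules? The drawn reaction says it: `C/[N+:9]([CH2-:4])=[CH:3]/C.C[C:6](C)=[CH:2]CC#N>>C[N:9]1[CH2:4][C:6](C)(C)[C@H:2](CC#N)[C@@H:3]1C`. C3-C2 forms and C4-C6 forms, and the product holds a ring of five atoms: N9, C4, C6, C2 and C3. C3-N9 drops to a single bond, and C2-C6 drops to a single bond. In each of the four members the reacting atoms form a ring of five atoms at the transition state.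

Where does the variation sit? Directly on a reacting atom: C2 is one end of the alkene and takes up the new bond to C3. The other three alkenes are `C[C:6](C)=[CH:2]OC(F)(F)F`, `C[C:6](C)=[CH:2]C(F)(F)F` and `C[C:6](C)=[CH:2]C(F)F`. Read off the drawings, the groups can be sorted in two ways. Three of them join C2 through carbon, and trifluoromethoxy joins it through oxygen. Three of them carry fluorine, and cyanomethyl carries none. In trifluoromethyl and difluoromethyl the fluorine atoms stand on the carbon bonded to C2, and these two groups differ by one atom on that carbon, a fluorine against a hydrogen. In trifluoromethoxy an oxygen stands between C2 and the fluorinated carbon. In cyanomethyl a methylene carbon stands between C2 and the cyano group. Do these sortings show up in the energies? And which other quantity changes from member to member along with the barrier? A drawing cannot settle either question, and each quantity has to be examined on its own.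

Before any barrier, its terms need fixing: the level is ωB97M-V/def2-TZVP//B3LYP-D3(BJ)/def2-SVP in the gas phase, the energies are given in electronic energy and a barrier is counted from the separated molecules, unless something else is named. The members are compared by their exo transition states, and the endo ones are left out. How high is each climb? In rising order of the barrier in electronic energy above the separated molecules at ωB97M-V/def2-TZVP//B3LYP-D3(BJ)/def2-SVP in the gas phase: the difluoromethyl member, 2.4 kcal/mol, and the trifluoromethyl member, 2.8 kcal/mol, about the same; the cyanomethyl member, 4.3 kcal/mol, and the trifluoromethoxy member, 5.3 kcal/mol, about the same. The members span a range of 2.9 kcal/mol between the lowest and the highest value of the barrier in electronic energy above the separated molecules at ωB97M-V/def2-TZVP//B3LYP-D3(BJ)/def2-SVP in the gas phase in the series. A sceptic also asks for a second evaluation of these energies. There the calculation has a range of 3.2 kcal/mol between the lowest and the highest value of the barrier in electronic energy above the separated molecules at B3LYP-D3(BJ)/def2-SVP in the gas phase in the series.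

The next thing to be known is the reaction energy. For the ring with the cyanomethyl group the calculation arrives at a reaction energy of -69.9 kcal/mol in electronic energy between the separate, relaxed molecules of the two sides at ωB97M-V/def2-TZVP//B3LYP-D3(BJ)/def2-SVP in the gas phase for the cyanomethyl member. With the oxygen-linked group comes a reaction energy of -71.0 kcal/mol in electronic energy between the separate, relaxed molecules of the two sides at ωB97M-V/def2-TZVP//B3LYP-D3(BJ)/def2-SVP in the gas phase for the trifluoromethoxy member. The ring with three fluorine atoms in its group has a reaction energy of -69.5 kcal/mol in electronic energy between the separate, relaxed molecules of the two sides at ωB97M-V/def2-TZVP//B3LYP-D3(BJ)/def2-SVP in the gas phase for the trifluoromethyl member. For the remaining ring the value is a reaction energy of -70.4 kcal/mol in electronic energy between the separate, relaxed molecules of the two sides at ωB97M-V/def2-TZVP//B3LYP-D3(BJ)/def2-SVP in the gas phase for the difluoromethyl member.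

What of the saddle point itself? How far have the new bonds come there, and by what measure? Bond orders are Wiberg bond orders in the IAO basis, at B3LYP-D3(BJ)/def2-SVP. The transition state is early in all four members. Do the two new bonds keep pace with each other? That has to be asked member by member. Bond by bond, C3-C2 has covered 25% of the way to its product bond order at the transition state of the cyanomethyl member, and C4-C6 has covered 28% of the way to its product bond order. C4-C6 and C3-C2 are about equally far along at the transition state of the cyanomethyl member. Turning to the oxygen-linked group, C3-C2 has covered 26% of the way to its product bond order at the transition state of the trifluoromethoxy member, and C4-C6 has covered 29% of the way to its product bond order. C4-C6 and C3-C2 are about equally far along at the transition state of the trifluoromethoxy member. For the trifluoromethyl group, C3-C2 has covered 20% of the way to its product bond order at the transition state of the trifluoromethyl member, and C4-C6 has covered 27% of the way to its product bond order. For the difluoromethyl group, C3-C2 has covered 22% of the way to its product bond order at the transition state of the difluoromethyl member, and C4-C6 has covered 27% of the way to its product bond order. C4-C6 and C3-C2 are about equally far along at the transition state of the difluoromethyl member.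

The evenness of the two bonds can also be put in one figure per member. That measure comes to a synchronicity of 0.94 at the transition state of the cyanomethyl member beside a synchronicity of 0.95 at the transition state of the trifluoromethoxy member. Next to those stand a synchronicity of 0.86 at the transition state of the trifluoromethyl member and a synchronicity of 0.90 at the transition state of the difluoromethyl member.

One quantity remains to be tested, and it is a distance at the saddle point, between the methylene end of the dipole and the alkene carbon that bears two methyl groups. The optimised structures have C4-C6 at 2.42 Å at the transition state of the cyanomethyl member and C4-C6 at 2.39 Å at the transition state of the trifluoromethoxy member. They also have C4-C6 at 2.44 Å at the transition state of the trifluoromethyl member and C4-C6 at 2.46 Å at the transition state of the difluoromethyl member. Does this distance go along with the barrier?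

Among the four members, in every pair that differs in both, the lower barrier in electronic energy above the separated molecules at ωB97M-V/def2-TZVP//B3LYP-D3(BJ)/def2-SVP in the gas phase goes with the longer C4-C6 distance at the transition state; in one further pair the barrier differs though that distance does not.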